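How high is the barrier of this hydrogen shift, and what margin do I keep when I carry it over to a further reaction of the same class?

Let us begin with the groups on and next to the reacting atoms, and here is the drawing to read them from: `FC(F)(F)[CH2:3]/[C:7](c1ccccc1)=[CH:4]\[CH:6]=[CH:9]/[CH:1]=[CH2:5]>>FC(F)(F)/[CH:3]=[C:7](c1ccccc1)/[CH:4]=[CH:6]\[CH:9]=[CH:1]/[CH3:5]`. The step drawn here, read from left to right, is a [1,7]-sigmatropic hydrogen shift.

The hydrogen in question is H3, and it sits on C3. C3 is a saturated carbon: it carries H3, a second hydrogen and the trifluoromethyl group, and it is bonded to C7. C7 bears the phenyl group and is doubly bonded to C4. The chain runs on through C6 and C9 to C1, with a double bond between C6 and C9 and another between C1 and C5. C4, C6, C9 and C1 each carry one hydrogen and no other group. C5 is a methylene end, with two hydrogens and C1 as its only carbon neighbour. The reactant is thus a triene whose three double bonds alternate with single bonds, and the chain from C3 to C5 counts seven carbons, with the two reacting atoms at its two ends.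

One bond to hydrogen breaks, H3-C3, and one forms, H3-C5. The six carbon-carbon bonds of the chain each change order. C3-C7 rises to a double bond, C4-C6 rises to a double bond and C9-C1 rises to a double bond. C7-C4 drops to a single bond, C6-C9 drops to a single bond and C1-C5 drops to a single bond.

New in the product, `[CH3:5]\[CH:1]=[CH:9]/[CH:6]=[CH:4]\[C:7](=[CH:3]\C(F)(F)F)c1ccccc1`, is a methyl group at C5, which now bears the former H3, and a double bond at C3, which keeps the trifluoromethyl group and one hydrogen.

Both barriers count from the reactant at its lowest located minimum, at B3LYP-D3(BJ)/def2-SVP in the gas phase, with geometries and harmonic frequencies of that level; in this class one molecule passes through the saddle point. Added here is the change in zero-point energy, the energy that a molecule's vibrations keep even at absolute zero. In electronic energy 25.4 kcal/mol, with zero-point energy 22.5 kcal/mol: this reaction's correction comes to -2.9 kcal/mol. 333 reactions of the class are counted: their median correction is -2.6 kcal/mol, and four of five run from -3.0 kcal/mol to -2.2 kcal/mol. For a further reaction of the class: its electronic barrier less 2.6 kcal/mol, margin 0.4 kcal/mol: enough in at least four of five counted reactions. 25.4 kcal/mol less 2.6 kcal/mol leaves 22.8 kcal/mol; computed: 22.5 kcal/mol; the gap, 0.3 kcal/mol, lies inside the margin.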